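How do I work out the barrier of this reaction, and what can I carry from it to a further reaction of its class?

Begin with the groups at the reacting atoms, read straight off the labelled reaction `[CH:1]#[N+:2][CH2-:9].C/[CH:7]=[CH:8]/C(F)(F)F>>C[C@H:7]1[CH2:9][N:2]=[CH:1][C@@H:8]1C(F)(F)F`. The ylide is a chain of three heavy atoms, C1, N2 and C9. C1 stands at one end, bears a single hydrogen and is joined to N2 by a triple bond. N2 stands in the middle, bears no hydrogen and carries the positive formal charge. C9 stands at the other end: it is a methylene carbon and carries the negative formal charge. The alkene is a chain of four carbons, and its double bond, drawn trans, joins C7 to C8. C7 bears one hydrogen and a methyl group. C8 bears one hydrogen and a trifluoromethyl group.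

As drawn, from left to right, this step is a 1,3-dipolar cycloaddition of a nitrile ylide to an alkene.

Two bonds form, one at each end of the ylide. C1-C8 forms between the hydrogen-bearing end of the ylide and the alkene carbon with the trifluoromethyl group. C9-C7 forms between the methylene end of the ylide and the alkene carbon with the methyl group. C8-C7 drops to a single bond.

The product `C[C@H:7]1[CH2:9][N:2]=[CH:1][C@@H:8]1C(F)(F)F` carries no formal charge. Its new feature is a five-membered ring of C7, C9, N2, C1 and C8, in which the triple bond of the ylide is drawn as a double bond. The methyl group now stands on a ring carbon, C7, and the trifluoromethyl group on a ring carbon, C8, and both of these carbons are drawn as stereocentres.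

Both barriers count from the separated molecules, at B3LYP-D3(BJ)/def2-SVP, with geometries and harmonic frequencies of that level, as ideal gases at 298.15 K and 1 atm each; in this class two molecules meet at the saddle point. From electronic to Gibbs free energy a barrier adds three changes: zero-point energy, thermal enthalpy, and entropy times minus the temperature. In electronic energy 2.9 kcal/mol, in free energy 16.1 kcal/mol: this reaction's correction comes to +13.2 kcal/mol. The entropy term alone comes to +12.5 kcal/mol: at the saddle point two molecules move as one unit, and free motion has turned into vibration. In the 104 reactions counted for this class the median correction is +13.2 kcal/mol, four in five from +12.6 kcal/mol to +13.8 kcal/mol; here it lies inside that range. What to try on a further reaction of the class: add 13.2 kcal/mol, allow a margin of 0.6 kcal/mol; at least four cases in five stayed inside that. Here: 16.1 kcal/mol by the sum, 16.1 kcal/mol by the calculation: 0.0 kcal/mol apart, inside the margin.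

How often such an estimate holds was counted on some computed cases of the class; for further cases it may hold less often.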